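How high is the barrier for this hydride and proton delivery to an aldehyde? Take the drawing first: `CSc1nc([CH:2]=[O:5])co1.[IrH+:1]1<-2<-3<-4<-5(<-[c]6([c]5([c]2([c]3([c-]64C)C)C)C)C)<-[NH2:4]CC[N:6]1S(c1ccc(C)cc1)(=O)=O>>CSc1nc([CH2:2][OH:5])co1.[Ir+:1]<-1<-2<-3<-45([NH:4]CC[N:6]5S(=O)(c5ccc(C)cc5)=O)<-[c]5([c]1([c]4(C)[c]3([c-]25C)C)C)C`, an iridium hydride complex beside a formyl oxazole carrying a methylsulfanyl group. What happens here is the reduction of a carbonyl group by an iridium hydride and the amine bound beside it. As the drawing has it, C2-H1 and O5-H4 form, and Ir1-H1 and N4-H4 break. The neural network potential OrbMol v2 produced the energies and geometries. Arrows in the drawing mark atoms through which ligands lend electrons to the metal, and neighbouring carbons with arrows are held side-on as one unit. The ligands of Ir1 at the start include pentamethylcyclopentadienyl and a tosylated ethylenediamine. The charges drawn on the metal and on its ring cancel, and the complex is neutral. At the start and at the end the two drawn molecules make up a single complex. Ir1 holds H1, N4 and N6, and C2 carries O5 on a ring of carbon, nitrogen and oxygen.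

The forecaster saw the drawing, the kind of step, the method and a note on the starting form, but no number. The forecaster took H1 as the hydridic partner and H4 as the protic one, with the electron-rich methylated ring pushing density onto iridium and helping the hydride leave. It weighed the sulfonamido group at N6 both ways: a weak donor that left the metal holding H1 more tightly, yet a group that kept the overall demand modest by stabilising the amido product. The forecaster judged C2 a good hydride acceptor on its electron-poor ring, with the sulfur substituent too remote to matter. The forecaster also judged that O5 accepted a hydrogen bond from H4 in a bound starting pair, and that this contact lasted to the saddle point and guided the cyclic arrangement. It pictured a concerted but asynchronous path, with the hydride leading and the proton lagging, still mainly on N4. The strong bond from this heavy metal to hydrogen argued that Ir1-H1 stretched only a little while H1 stayed far from C2, and with an activated aldehyde the forecaster settled on a low barrier.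

Now to the calculation. At the transition state the hydride lies nearer to carbon than to the metal but still bridges both, and the proton is on the move. Before the step Ir1-H1 is 1.60 Å, at the transition state 1.91 Å. For Ir1-H1 in the transition structure the guess stood at 1.73 Å, 0.18 Å too short. C2-H1 passes from 1.22 Å at the saddle point to 1.09 Å after the step. The guess of 1.55 Å for C2-H1 in the transition structure came out 0.33 Å too long. Before the step N4-H4 is 1.02 Å, at the saddle point 1.15 Å. O5-H4 is 0.98 Å after the step. No length is given for O5-H4 in the transition structure, where the method is less certain. O5-C2 goes from 1.22 Å through 1.32 Å in the transition structure to 1.41 Å. Ir1-N4 runs from 2.15 Å before the step to 2.10 Å in the transition state and to 1.98 Å after the step. Ir1-N6 is 2.12 Å before the step, 2.07 Å in the transition structure and 2.01 Å after the step. At the saddle point the angle Ir1-H1-C2 comes to 150°.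

OrbMol v2 approximates ωB97M-V/def2-TZVPD; a small network trained at this level on like steps corrected the electronic energies. Electronic energies include no zero-point energy, and a hydrogen moves in this step. Gas-phase electronic energy is meant, counted from the starting form. The step carries a barrier of 15.4 kcal/mol. Just one starting arrangement and conformer of the partners was followed. On the barrier the forecaster gave 8.0 kcal/mol, which is 7.4 kcal/mol too low. End minus start is -0.3 kcal/mol, too little to call one the lower. The remaining steps of the cycle were not calculated.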